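`CCc1cccc(-[c:7]2[n:4][s:8][c:6](=O)[o:2]2)c1`

Look at the ring on the left of the board. It has five atoms: C7, N4, S8, C6 and O2. C7 sits between N4 and O2 and carries the aryl group, a benzene ring with an ethyl group meta to the point of attachment. C6 sits between S8 and O2 and carries the exocyclic oxygen. Here is the step as we draw it: `CCc1cccc(-[c:7]2[n:4][s:8][c:6](=O)[o:2]2)c1>>CCc1cccc([C:7]#[N+:4][S-:8])c1.O=[C:6]=[O:2]`. The step drawn here, read from left to right, is a loss of carbon dioxide from a 1,3,4-oxathiazol-2-one to a nitrile sulfide. Reading the two sides, two bonds break, C7-O2 and S8-C6. C6-O2 rises to a double bond in carbon dioxide, and C7-N4 is drawn as a triple bond on the right.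

The saddle point and the minima on both sides were optimised at B3LYP-D3(BJ)/def2-SVP, in the gas phase. Every other level we use is a single point on those geometries. So two questions stand on the board. How high is the barrier at that level, and how far does the number differ from level to level?

Unless something else is named, an energy here is an electronic energy at B3LYP-D3(BJ)/def2-SVP in the gas phase, and a barrier is counted from the reactant at its lowest located minimum. The calculation gives the step a 33.5 kcal/mol barrier in electronic energy above the reactant at its lowest located minimum at B3LYP-D3(BJ)/def2-SVP in the gas phase. Between its two sides stands a reaction energy of 14.5 kcal/mol in electronic energy between the separate, relaxed molecules of the two sides at B3LYP-D3(BJ)/def2-SVP in the gas phase.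

Now the other levels, one name after another. What does B3LYP-D3(BJ)/def2-TZVP make of these geometries? Here the computed step has a 32.8 kcal/mol barrier in electronic energy above the reactant at its lowest located minimum at B3LYP-D3(BJ)/def2-TZVP//B3LYP-D3(BJ)/def2-SVP in the gas phase. Its two sides are separated by a reaction energy of 11.5 kcal/mol in electronic energy between the separate, relaxed molecules of the two sides at B3LYP-D3(BJ)/def2-TZVP//B3LYP-D3(BJ)/def2-SVP in the gas phase. Going from B3LYP-D3(BJ)/def2-SVP to B3LYP-D3(BJ)/def2-TZVP//B3LYP-D3(BJ)/def2-SVP, in electronic energy in the gas phase, moves the barrier, counted from the reactant at its lowest located minimum, by 0.7 kcal/mol, which counts as about the same.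

And with B3LYP/6-31G(d)? On the same geometries the step shows a 34.1 kcal/mol barrier in electronic energy above the reactant at its lowest located minimum at B3LYP/6-31G(d)//B3LYP-D3(BJ)/def2-SVP in the gas phase. For the two sides we write down a reaction energy of 10.1 kcal/mol in electronic energy between the separate, relaxed molecules of the two sides at B3LYP/6-31G(d)//B3LYP-D3(BJ)/def2-SVP in the gas phase. Going from B3LYP-D3(BJ)/def2-SVP to B3LYP/6-31G(d)//B3LYP-D3(BJ)/def2-SVP, in electronic energy in the gas phase, moves the barrier, counted from the reactant at its lowest located minimum, by 0.6 kcal/mol, which counts as about the same.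

Two levels remain. What comes with M06-2X/6-31G(d)? On those geometries the step comes to a 40.9 kcal/mol barrier in electronic energy above the reactant at its lowest located minimum at M06-2X/6-31G(d)//B3LYP-D3(BJ)/def2-SVP in the gas phase. Across the step we then have a reaction energy of 19.7 kcal/mol in electronic energy between the separate, relaxed molecules of the two sides at M06-2X/6-31G(d)//B3LYP-D3(BJ)/def2-SVP in the gas phase. Going from B3LYP-D3(BJ)/def2-SVP to M06-2X/6-31G(d)//B3LYP-D3(BJ)/def2-SVP, in electronic energy in the gas phase, raises the barrier, counted from the reactant at its lowest located minimum, by 7.4 kcal/mol.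

And what comes with M06-2X/def2-TZVP, the last on the board? On the same geometries the computed step carries a 40.0 kcal/mol barrier in electronic energy above the reactant at its lowest located minimum at M06-2X/def2-TZVP//B3LYP-D3(BJ)/def2-SVP in the gas phase. For the two sides the calculation has a reaction energy of 17.1 kcal/mol in electronic energy between the separate, relaxed molecules of the two sides at M06-2X/def2-TZVP//B3LYP-D3(BJ)/def2-SVP in the gas phase. Going from B3LYP-D3(BJ)/def2-SVP to M06-2X/def2-TZVP//B3LYP-D3(BJ)/def2-SVP, in electronic energy in the gas phase, raises the barrier, counted from the reactant at its lowest located minimum, by 6.5 kcal/mol.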